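`[CH:7]#[N+:1][S-:9].CC/[CH:3]=[CH:5]/C=O>>CC[C@@H:3]1[CH:7]=[N:1][S:9][C@H:5]1C=O`

`[CH:7]#[N+:1][S-:9].O=C/[CH:5]=[CH:3]/c1ccco1>>O=C[C@H:5]1[S:9][N:1]=[CH:7][C@@H:3]1c1ccco1`

The two reactions drawn here belong to one class: read from left to right, each is a 1,3-dipolar cycloaddition of a nitrile sulfide to an alkene.

Same in both the ethyl member and the 2-furyl member: the nitrile sulfide, the parent one, with a hydrogen on C7. Its three-atom chain runs C7, N1, S9, with the plus charge drawn on N1 and the minus charge on S9. The alkene partner in each has its double bond at C3-C5, and an aldehyde group sits on C5.

Two bonds form, the same two in both members: C7-C3 and S9-C5. C3-C5 drops to a single bond, and C7-N1, drawn triple in the nitrile sulfide, is a double bond in the product. No bond breaks as drawn.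

Note to self: the one change is the group on C3. The ethyl member has an ethyl group there; the 2-furyl member has a furan ring, joined through the ring carbon next to the ring oxygen. In both, the group sits directly on a reacting atom, the C3 end of the new bond C7-C3.

Each member gives a five-membered ring of three carbons, one nitrogen and one sulfur. Going round, it reads C3, C7, N1, S9, C5. The aldehyde group stays on C5, the ethyl group or the 2-furyl group stays on C3, and both of these carbons are stereocentres in the drawn products.

Two barriers that lie 1.0 kcal/mol or less apart count as too close to call; the energies in both media rest on the geometries optimised in the gas phase; the two barriers have one kind of zero: the separated molecules; electronic energy and the level B3LYP-D3(BJ)/def2-SVP hold for every barrier here.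

In the gas phase, the ethyl member has a barrier of 2.4 kcal/mol and the 2-furyl member one of 3.0 kcal/mol: the two lie 0.6 kcal/mol apart, too close to call.

In a conductor-like polarizable continuum model of toluene the barrier is 3.7 kcal/mol for the ethyl member and 4.8 kcal/mol for the 2-furyl member; the ethyl member's is the lower by 1.1 kcal/mol.

The barriers move by +1.3 kcal/mol for the ethyl member and by +1.8 kcal/mol for the 2-furyl member between the gas phase and the conductor-like model of toluene; the gap, the 2-furyl member's barrier less the ethyl member's, goes from +0.6 kcal/mol to +1.1 kcal/mol: a move of 0.5 kcal/mol.

Among 522 counted pairs that 364 reactions of the class form, a single barrier moves by a median of 1.5 kcal/mol, the gap of a pair by a median of 0.3 kcal/mol, signs left aside; eight of ten gaps keep within 0.6 kcal/mol; among the 284 pairs with a called gap in the gas phase the order is the same in the conductor-like model of toluene for 258, the other way round for none and too close to call for 26; this pair is one of those counted.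

Where a further pair of the class comes in, carry the gap over from the gas phase to the conductor-like model of toluene unchanged and allow 0.6 kcal/mol, which covers eight cases of ten; the barriers themselves move at least twice as far: 1.5 kcal/mol in the median against 0.3 kcal/mol; the 0.6 kcal/mol comes from the spread of the gaps' moves and holds nothing of the error of the continuum model.

Here the gap moves by 0.5 kcal/mol and so lies within the 0.6 kcal/mol that eight of ten keep; too close to call in the gas phase, the pair's order is called in the conductor-like model of toluene: the ethyl member has the lower barrier.

How often such an estimate holds was counted on some computed cases of the class; for further cases it may hold less often.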